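Of the bonds to be made and broken in `O=[C:6]1[CH:1]=[CH:8][C:2]1(O)O>>O=[C:6]=[CH:1][CH:8]=[C:2](O)O`, C2-C6 breaks, C2-C8 rises to a double bond, C8-C1 drops to a single bond, and C6-C1 rises to a double bond. A class means here the same pattern of bonds that form, break or change their order, between the same elements; its members are steps of two public data sets, computed anew. The reactant is a neutral cyclobutenone with a four-membered ring of carbon atoms. The ring runs from C6 through C1 and C8 to C2 and closes back on C6. C6 is the carbonyl carbon and bears a doubly bonded oxygen. C1 and C8 are the two alkene carbons, joined by the double bond of the ring, and each bears one hydrogen. C2 is a saturated carbon that bears two hydroxyl groups, so C2-C6 joins the carbonyl carbon to the carbon with both hydroxyl groups. Four carbon atoms, three oxygen atoms and four hydrogen atoms stand on each side of the reaction, and neither side carries a formal charge. No new connection between atoms is made, and every oxygen and every hydrogen stays on the atom that bears it in the reactant. The step is therefore the ring opening of one molecule into an isomer. At the saddle point, the reacting atoms form a ring of four atoms. What is new in the product is an open chain of four carbon atoms: C6 is now the central carbon of a ketene end, and C2 is a doubly bonded chain end that bears the two hydroxyl groups. Both barriers are electronic energies in the gas phase, counted from the minimum at the reactant end of the path, on geometries from B3LYP-D3(BJ)/def2-SVP. 28.4 kcal/mol at B3LYP/def2-SVP, 28.1 kcal/mol at B3LYP-D3(BJ)/def2-SVP: this step's barrier moves by -0.3 kcal/mol between the two. For that change the class's median is -0.4 kcal/mol over 40 steps computed alike; eight of ten lie between -0.7 kcal/mol and -0.1 kcal/mol; this step lies inside that span. A next step of this class computed alike: its barrier at B3LYP/def2-SVP plus the class's median, give or take 0.3 kcal/mol, is what to expect at B3LYP-D3(BJ)/def2-SVP: it held in eight of ten or more of these steps. This step's own sum, 28.0 kcal/mol, misses its barrier at B3LYP-D3(BJ)/def2-SVP by 0.1 kcal/mol: within the allowance; without the median added the miss is 0.3 kcal/mol; this step is itself among the 40 steps counted.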